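Bonds to make and break in `COC(=O)[C@@:3]12[C@H](C)[C@@H]([N+](=O)[O-])[C@@H:4]([CH:6]=[CH:8]1)[O:1][C:7]2=O>>COC(=O)[C:3]1=[CH:8][CH:6]=[CH:4][C@H]([N+](=O)[O-])[C@H]1C.O=[C:7]=[O:1]`: C3-C7 and C4-O1 break, and no bond forms between atoms that were apart. Reactant first. It has a carbocycle of six atoms: C3, C8, C6, C4 and two unlabelled carbons. C6 and C8 are joined by a double bond and carry one hydrogen each. Round the other side of that ring, C3 is bonded to a carbon bearing a methyl group, that carbon to one bearing a nitro group, and that one to C4. A second link runs from C3 to C4 through C7 and O1: C7 has a carbonyl oxygen and is bonded to O1, and the link is a cyclic ester. C3 has no hydrogen; its fourth bond goes to a methyl ester group. C4 carries one hydrogen. Now the product side: C7, O1 and the carbonyl oxygen leave as carbon dioxide, in which O1-C7 rises to a double bond. In the six-membered ring that stays, C3-C8 rises to a double bond, C8-C6 drops to a single bond and C6-C4 rises to a double bond. C3 now bears the ester group on a double bond, and C4 is a double-bond carbon with its one hydrogen. This reaction's class has a card (the numbers of one class's reactions, counted together), which rests on 30 reactions of our own computing; each is, as drawn, a retro-Diels-Alder loss of carbon dioxide from the bicyclic adduct of a 2-pyrone and an alkene; all of them start from the adduct of 2-pyrone, methyl 2-pyrone-3-carboxylate or methyl 2-pyrone-5-carboxylate, and an alkene that bears two or three groups on its double bond. All energies here are electronic, at ωB97M-V/def2-TZVP//B3LYP-D3(BJ)/def2-SVP in the gas phase, and a barrier is measured from the minimum at the reactant end of the path. The card's median barrier is 38.5 kcal/mol, and eight of ten of its barriers lie between 37.2 kcal/mol and 40.1 kcal/mol. The card's test on itself: each member is left out in turn and given the median of the others; the mean absolute error is 1.2 kcal/mol, and 93% of the estimates lie within two kcal/mol. The card's estimate for this reaction, made without it, comes to 38.5 kcal/mol. The barrier that the calculation finds for this reaction is 37.2 kcal/mol. Of the card's barriers eight in ten fill a range, and this one lies at its lower edge, within 0.1 kcal/mol of that end. By 1.3 kcal/mol the estimate is too high: a miss about as large as the card's mean error, 1.2 kcal/mol. At the saddle point, in eight of ten of the card's reactions C3-C7 measures between 1.77 Å and 1.85 Å; the card's estimate is 1.81 Å, the calculated length 1.82 Å; in eight of ten of the card's reactions C4-O1 measures between 2.11 Å and 2.23 Å; the card's estimate is 2.17 Å, the calculated length 2.12 Å.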